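Start with the groups at the reacting atoms in `CC(=O)[N-:6][N+:9](C)=[CH2:1].CO[CH:4]=[CH2:8]>>CO[C@@H:4]1[CH2:1][N:9](C)[N:6](C(C)=O)[CH2:8]1`. N6 carries an acetyl group and the negative formal charge; its neighbour N9 carries a methyl group and the positive formal charge; C1 is a methylene end, double-bonded to N9. On the alkene, C4 carries a methoxy group and one hydrogen, and C8 is a methylene end. As drawn, from left to right, this step is a 1,3-dipolar cycloaddition of an azomethine imine to an alkene. The azomethine imine is a three-atom chain running N6, N9, C1, and the alkene is methyl vinyl ether, with C4 and C8 as its double-bonded pair. Two bonds form: C1-C4 joins the methylene end of the azomethine imine to the methoxy-bearing carbon, and N6-C8 joins the acetyl-bearing nitrogen to the methylene end of the alkene. C1-N9 drops to a single bond, and C4-C8 drops to a single bond. The product `CO[C@@H:4]1[CH2:1][N:9](C)[N:6](C(C)=O)[CH2:8]1` is a five-membered ring of C4, C1, N9, N6 and C8, uncharged as drawn. C4 is a stereocentre there, drawn with a defined configuration. Barriers are told in electronic energy, at B3LYP-D3(BJ)/def2-SVP; the geometries are those optimised in the gas phase, and a solvent model enters by single-point energies on them; barriers are heights above the separated molecules. This step's barrier stands at 12.6 kcal/mol in the gas phase and at 14.7 kcal/mol in a conductor-like polarizable continuum model of acetonitrile: the change of medium shifts the barrier by +2.1 kcal/mol. Across the 221 steps counted in this class, the barrier shifts by a median of +3.0 kcal/mol, in eight of ten steps by +1.4 kcal/mol to +5.1 kcal/mol; this step, itself counted, lies within that span. As for a further step of this class, to get the barrier in the conductor-like model of acetonitrile, add 3.0 kcal/mol to the one in the gas phase, plus or minus 2.1 kcal/mol, the span's greatest distance from the median; the margin speaks of the shift alone and leaves open whether the continuum model is right; more than half of the median shift is margin here (2.1 kcal/mol of 3.0 kcal/mol): the direction carries to a further step, the size much less so. For the step at hand, 12.6 kcal/mol plus 3.0 kcal/mol gives 15.6 kcal/mol; the barrier computed in the conductor-like model of acetonitrile is 14.7 kcal/mol; the two lie 0.9 kcal/mol apart, inside the margin; with nothing added the gap would be 2.1 kcal/mol.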